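The groups on the reacting atoms of `C[CH:4](C)[C:1](C)(C)[Se@:3](C)=[O:5]` can be read straight from the drawing. C1 carries two methyl groups, the selenium atom Se3 and its neighbour C4, and bears no hydrogen. C4 carries two methyl groups and a single hydrogen, H4. Se3 carries a methyl group, C1 and the oxygen O5, which is attached by a bond drawn double, and the selenium centre is drawn with a defined configuration. The reactant is one neutral molecule with no formal charge drawn on any atom, and the drawn reaction is `C[CH:4](C)[C:1](C)(C)[Se@:3](C)=[O:5]>>C[C:4](C)=[C:1](C)C.C[Se:3][OH:5]`. The step drawn here, read from left to right, is a selenoxide syn elimination.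

One molecule gives two, and no other reagent is drawn on either side. The atoms that change lie in an unbroken chain: H4 on C4, C4 on C1, C1 on Se3, and Se3 on O5. The hydrogen H4 stands on the carbon next to the one that bears selenium, and O5 is the atom that receives it. Two bonds break, H4-C4 and C1-Se3. One bond forms, H4-O5. C4-C1 rises to a double bond. The methyl groups on C1, C4 and Se3 stay where they are drawn. The alkene `C[C:4](C)=[C:1](C)C` is new in its double bond, and each of its two alkene carbons bears two methyl groups and no hydrogen. The second product, `C[Se]O`, is a selenenic acid: selenium now bears its methyl group and a single bond to oxygen, and that oxygen bears H4.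

Electronic energies in the gas phase, barriers from the reactant at its lowest located minimum; both levels on geometries from B3LYP-D3(BJ)/def2-SVP. 16.8 kcal/mol at B3LYP-D3(BJ)/def2-SVP, 26.1 kcal/mol at ωB97M-V/def2-TZVP: this step's barrier moves by +9.3 kcal/mol between the two. Its class, 62 steps computed alike, has a median of +7.7 kcal/mol for that change, with eight of ten from +6.2 kcal/mol to +9.2 kcal/mol: this step lies over the upper end of that span. The barrier at B3LYP-D3(BJ)/def2-SVP with the class's median added came within 1.5 kcal/mol of the barrier at ωB97M-V/def2-TZVP in eight of ten or more of these steps: allow for as much on a next step of the class. This step's own sum, 24.5 kcal/mol, misses its barrier at ωB97M-V/def2-TZVP by 1.6 kcal/mol: more than the allowance; without the median added the miss is 9.3 kcal/mol; this step is one of the 62 steps counted.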